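The bonds I have to make in `CC[N:5]=[N+:7]=[N-:1].N#CC[C:2]1=[CH:6]CCCC1>>CC[N:5]1[N:7]=[N:1][C@:2]2(CC#N)CCCC[C@H:6]12` are N5-C6 and N1-C2. No bond breaks outright as drawn, but C6-C2 drops to a single bond, and N5-N7 drops to a single bond as well. The azide end N5 carries the ethyl group, C2 carries the cyanomethyl group, and C6 carries one hydrogen. The new ring holds five atoms, N5, N7, N1, C2 and C6, fused to the six-membered carbon ring at C6-C2. As drawn, from left to right, this step is a 1,3-dipolar cycloaddition of an azide to an alkene.

Before I plan around this step, I want to know a few things. How high is the climb to the saddle point? Where do I start counting, from the two separated molecules or from the complex they form? Does the height move when the same structures are scored at other levels of theory? And where does the step end up?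

One convention first: unless the sentence names something else, read every energy as electronic energy at ωB97M-V/def2-TZVP on geometries from B3LYP-D3(BJ)/def2-SVP in the gas phase and every barrier as measured from the separated molecules. For the climb the calculation finds a 20.5 kcal/mol barrier at ωB97M-V/def2-TZVP//B3LYP-D3(BJ)/def2-SVP in the gas phase, in electronic energy, above the separated molecules. If I start the count where the two partners already sit together, I get a 26.4 kcal/mol barrier at ωB97M-V/def2-TZVP//B3LYP-D3(BJ)/def2-SVP in the gas phase, in electronic energy, above the complex of the two partners. Both numbers belong to the same saddle point. As for the distance between the two starting points, counted from the complex of the two partners the barrier in electronic energy at B3LYP-D3(BJ)/def2-SVP in the gas phase is 8.2 kcal/mol higher than counted from the separated molecules. One caution: in a basis of this size each partner borrows the other's basis functions once the two are close, which lowers the complex and the transition state by a few kcal/mol against the separated molecules (basis-set superposition).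

Now I keep the structures and change only how the energy is scored. One set of structures, the saddle point and the minima on both sides as optimised at B3LYP-D3(BJ)/def2-SVP, gives a barrier in electronic energy above the separated molecules in the gas phase of 13.3 kcal/mol at B3LYP-D3(BJ)/def2-SVP, 13.0 kcal/mol at B3LYP-D3(BJ)/6-31G(d), 19.6 kcal/mol at M06-2X/6-311+G(d,p), 18.2 kcal/mol at PBE0-D3(BJ)/def2-TZVP and 20.5 kcal/mol at ωB97M-V/def2-TZVP. Shift by shift, with B3LYP-D3(BJ)/def2-SVP as the reference, B3LYP-D3(BJ)/6-31G(d)//B3LYP-D3(BJ)/def2-SVP moves the barrier, counted from the separated molecules, by no more than 0.3 kcal/mol, in electronic energy in the gas phase: the two values count as about the same. On the next comparison, with B3LYP-D3(BJ)/def2-SVP as the reference, M06-2X/6-311+G(d,p)//B3LYP-D3(BJ)/def2-SVP gives a barrier, counted from the separated molecules, that is 6.3 kcal/mol higher, in electronic energy in the gas phase. In the remaining comparison, with B3LYP-D3(BJ)/def2-SVP as the reference, PBE0-D3(BJ)/def2-TZVP//B3LYP-D3(BJ)/def2-SVP gives a barrier, counted from the separated molecules, that is 4.9 kcal/mol higher, in electronic energy in the gas phase.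

That leaves the end of the path, the product `CC[N:5]1[N:7]=[N:1][C@:2]2(CC#N)CCCC[C@H:6]12` with N5-C6 and N1-C2 in place. The step has a -23.8 kcal/mol reaction energy at ωB97M-V/def2-TZVP//B3LYP-D3(BJ)/def2-SVP in the gas phase, in electronic energy, between the minima at the two ends of the path. The calculation also shows a -18.7 kcal/mol reaction energy at B3LYP-D3(BJ)/def2-SVP in the gas phase, in electronic energy, between the minima at the two ends of the path.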